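The bonds to be made and broken, label by label, stand in this scheme: `C/[N+:9]([O-:6])=[CH:8]/C#N.C/[CH:5]=[N:1]/C>>C[N:9]1[O:6][C@H:5](C)[N:1](C)[C@@H:8]1C#N`. The step drawn here, read from left to right, is a 1,3-dipolar cycloaddition of a nitrone to an imine. The nitrone carries a methyl group on N9, which bears the formal positive charge, and O6 bears the formal negative charge. N9 is double-bonded to C8, and C8 carries one hydrogen and the cyano group. The imine has a double bond between C5 and N1; C5 carries one hydrogen and a methyl group, and N1 carries a methyl group. Two bonds form: C8-N1 forms between the cyano-bearing carbon and the imine nitrogen, and O6-C5 forms between the nitrone oxygen and the imine carbon. As drawn, no bond breaks outright. C8-N9 drops to a single bond, and N1-C5 drops to a single bond. The formal charges on N9 and O6 are gone in the product, a neutral five-membered ring running N9, O6, C5, N1, C8. C5 and C8 are stereocentres as drawn, C8 with the cyano group and C5 with the methyl group. The transition state is the exo one. As its zero a barrier has the separated molecules; every barrier here is an electronic energy at B3LYP-D3(BJ)/def2-SVP; nothing was optimised in a solvent model: the gas-phase geometries are kept, and the energy in such a model is computed on them as they are. From the gas phase to a conductor-like polarizable continuum model of toluene this step's barrier goes from 11.4 kcal/mol to 13.4 kcal/mol; that makes a shift of +2.0 kcal/mol. Taking the 63 counted steps of the class together, the same change of medium shifts the barrier by +1.9 kcal/mol in the median, and by +1.2 kcal/mol to +2.5 kcal/mol in eight of ten; this step, itself counted, lies within that span. Where a further step of this class comes in, the class's rule gives that step's barrier in the conductor-like model of toluene as the one in the gas phase plus 1.9 kcal/mol; the margin on that is 0.7 kcal/mol, the farthest that the span runs from its median; the margin takes up the spread of the shift: how near a continuum model comes to a real solvent is another matter. On the present step 11.4 kcal/mol plus 1.9 kcal/mol comes out at 13.3 kcal/mol, while the conductor-like model of toluene gives 13.4 kcal/mol, so that 0.1 kcal/mol lies between the two, inside the margin; without the 1.9 kcal/mol of the rule the gap is 2.0 kcal/mol.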